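Which bonds have to be made and broken in `COc1cccc([C@H:9]2O[CH2:5][CH:7]=[CH:1]2)c1>>COc1cccc(-[c:9]2o[cH:5][cH:7][cH:1]2)c1.[H][H]`, and what barrier does this step have in two kinds of calculation, with what allowance for a next step of its class?

As drawn, from left to right, this step is a loss of dihydrogen from a five-membered ring (a 1,4-elimination across the ring).

The bond to be made is H9-H5, and the bonds to be broken are H9-C9 and C5-H5. Three ring bonds change their order as well: C9-C1 rises to a double bond, C7-C5 rises to a double bond, and C1-C7 drops to a single bond.

The reactant is a dihydrofuran, a five-membered ring of C9, the ring oxygen, C5, C7 and C1, with its one carbon-carbon double bond drawn between C1 and C7. C9 is a stereocentre as drawn: it carries H9, the ring oxygen, C1 and a benzene ring, and that benzene ring has a methoxy group meta to its link with C9. C5 is a methylene carbon, carrying H5, a further hydrogen, the ring oxygen and C7. C7 and C1 carry one hydrogen each, and neither of these hydrogens leaves. The two departing hydrogens sit on different carbons: H9 is the single hydrogen on C9, and H5 is one of the two on C5. These two carbons flank the ring oxygen on either side.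

The products are dihydrogen and a furan. In the furan, C9 bears the methoxyphenyl group and no hydrogen, and it is a stereocentre no more; C5 bears one hydrogen.

Gas phase, electronic energies, barriers from the reactant at its lowest located minimum; the geometries come from B3LYP-D3(BJ)/def2-SVP.

This step's barrier is 49.4 kcal/mol at B3LYP/def2-SVP and 48.7 kcal/mol at B3LYP-D3(BJ)/def2-SVP: it moves by -0.7 kcal/mol.

Among the 159 steps of its class computed alike the median move is -1.5 kcal/mol; between -2.1 kcal/mol and -0.9 kcal/mol lie eight of ten: this step lies over the upper end of that span.

The barrier at B3LYP/def2-SVP with the class's median added came within 0.6 kcal/mol of the barrier at B3LYP-D3(BJ)/def2-SVP in eight of ten or more of these steps: allow for as much on a next step of the class.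

This step's own sum, 47.9 kcal/mol, misses its barrier at B3LYP-D3(BJ)/def2-SVP by 0.8 kcal/mol: more than the allowance; with nothing added the two barriers lie 0.7 kcal/mol apart; this step is itself among the 159 steps counted.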